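The question: for `C=C(C)/[C:2](=[N:1]/[H])[O:8]C.C[C:3]#[CH:5]>>C=C(C)[C:2]#[N:1].C[C:3](=[CH2:5])[O:8]C`, how high is the barrier, and what does the transition state look like?

The forecaster pictured a concerted group transfer through a six-membered cyclic arrangement. It reasoned that the imidate would hand its methoxy group from C2 to the internal alkyne carbon C3, while H1 would leave N1 for the terminal carbon C5. The forecaster judged the alkyne a poor acceptor for a neutral oxygen nucleophile. It reasoned that a strong carbon-oxygen single bond at C2 would have to break while the carbon-nitrogen bond tightened. It thought that the move of hydrogen from nitrogen to carbon would give little help at the transition state. It expected oxygen arriving at the methyl-bearing C3 and hydrogen arriving at the terminal carbon to be the favourable arrangement. It thought that conjugation between the carbon-carbon double bond on C2 and the forming cyano group would help somewhat. It argued that the driving force from nitrile formation should pull the barrier down a little. The forecaster concluded that the intrinsic cost of reorganising all these bonds in one go would outweigh that pull. For the transition state it expected a central structure. It reasoned that the carbon-oxygen bond at C2 would already be weakened by the strengthening carbon-nitrogen bond. The forecaster guessed a length for C3-O8 and another for H1-N1 to suit that central structure.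

Now the structures and the calculation, one item at a time. Partner A is `[H]/[N:1]=[C:2](\[O:8]C)C(=C)C`, which bears N1, C2, O8 and H1, and partner B is `[CH:5]#[C:3]C`, which bears C3 and C5. The products are `C=C(C)[C:2]#[N:1]`, the nitrile, and `[CH2:5]=[C:3](C)[O:8]C`, the methyl enol ether. In the drawing, N1 is doubly bonded to C2 and carries H1, and O8 sits on C2 with its methyl group. Two bonds form, C3-O8 and C5-H1, and two break, H1-N1 and O8-C2. C2-N1 is drawn double in partner A and triple in the nitrile, and C3-C5 is drawn triple in partner B and double in the enol ether. At the transition state the reacting atoms form a ring of six.

In the calculation, the path has a single stage. The saddle point carries a single imaginary frequency of 788i cm-1. Of the stretching of the four forming and breaking bonds in the imaginary mode, C5-H1 makes up 58%, and of the stretching of the four forming and breaking bonds in the imaginary mode, H1-N1 makes up 30%.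

The new bond to oxygen ends at C3-O8 at 1.36 Å at the product end of the path, and the optimised saddle point has C3-O8 at 1.63 Å at the transition state. The forecast of 2.00 Å for C3-O8 is 0.37 Å longer than the calculated value. The breaking bond to nitrogen begins at H1-N1 at 1.02 Å at the reactant end of the path, and the saddle point has H1-N1 at 1.16 Å at the transition state. On this bond, the forecast of 1.35 Å for H1-N1 is 0.19 Å longer than the calculated value. The other forming bond ends at C5-H1 at 1.09 Å at the product end of the path, and the saddle point has C5-H1 at 1.60 Å at the transition state. The remaining breaking bond begins at O8-C2 at 1.36 Å at the reactant end of the path, and the saddle point has O8-C2 at 1.59 Å at the transition state.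

For the progress of each bond, by bond order is meant the Wiberg bond order in the IAO basis, by charge the IAO charge, at B3LYP-D3(BJ)/def2-SVP. The bond order of C5-H1 at the transition state, 0.30, is smaller than that of C3-O8, 0.62, and the bond order of H1-N1 at the transition state, 0.59, is smaller than that of O8-C2, 0.65. The two multiple bonds stand at a C2-N1 bond order of 2.13 at the transition state and a C3-C5 bond order of 2.08. C3-O8 has made 59% of its change in bond order, and C5-H1 has made 31% of its change in bond order. H1-N1 has made 35% of its change in bond order, and O8-C2 has made 38% of its change in bond order. Across the ring, the four forming and breaking bonds have made 41% of their change in bond order on average. The structure also has a synchronicity of 0.85 at the transition state. On the position of the saddle point along the path, the blind forecast that the transition state would be central holds: the transition state is central. Charge moves between the molecules as well: partner A has given up 0.21 e of charge at the transition state, and partner B has taken up 0.21 e of charge at the transition state.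

Energies come next, and unless something else is named, an energy here is an electronic energy at M06-2X/def2-TZVP on geometries from B3LYP-D3(BJ)/def2-SVP in the gas phase, and a barrier is counted from the complex of the two partners. The price of bringing both molecules to the shape of the saddle point is the opening item. The electronic distortion energy of partner B at B3LYP-D3(BJ)/def2-SVP in the gas phase, 45.0 kcal/mol, is larger than that of partner A, 25.8 kcal/mol. The 25.8 kcal/mol of electronic energy to distort partner A, the 45.0 kcal/mol of electronic energy to distort partner B and the electronic interaction energy of -18.3 kcal/mol between them add up to the barrier of 52.5 kcal/mol in electronic energy above the separated molecules at B3LYP-D3(BJ)/def2-SVP in the gas phase. Over the whole step the calculation has a reaction energy in electronic energy between the minima at the two ends of the path at M06-2X/def2-TZVP//B3LYP-D3(BJ)/def2-SVP in the gas phase that comes to -22.0 kcal/mol. That leaves the height asked for at the outset, where the computed path has a barrier in electronic energy above the complex of the two partners at M06-2X/def2-TZVP//B3LYP-D3(BJ)/def2-SVP in the gas phase that comes to 64.9 kcal/mol. The blind forecast of 44.0 kcal/mol for the barrier in electronic energy above the complex of the two partners at M06-2X/def2-TZVP//B3LYP-D3(BJ)/def2-SVP in the gas phase lies 20.9 kcal/mol under the calculated value.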